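Let us start with what is drawn. The diene `[CH2:9]=[C:7](C)[C:1](=[CH2:4])F` carries a fluorine on C1 and a methyl group on C7, and its two ends, C4 and C9, are plain methylene groups. The partner `COC(=O)[CH:8]=[O:3]` is an aldehyde whose carbon C8 sits next to a methyl ester group, with O3 as the aldehyde oxygen. Two bonds form, C9-C8 and C4-O3. In the product `COC(=O)[C@@H:8]1[CH2:9][C:7](C)=[C:1](F)[CH2:4][O:3]1` we read a ring with O3 in it, the ester group on C8, and C7-C1 drawn as a double bond. The reacting atoms form a ring of six atoms at the transition state, and the path we look at is the endo one, with the ester carbonyl group s-trans to the reacting aldehyde double bond.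

What would one say before any number? The forecaster reasoned that the ester group pulls density out of the aldehyde. It thought the methyl group should feed the diene, while the fluorine would dampen that. The forecaster concluded that the barrier should lie on the low side for an uncatalysed addition to a carbonyl group. For the reaction energy, the forecaster argued that a strong carbon-oxygen double bond is given up, so that the release would stay moderate.

Now we need a convention: energies are given in electronic energy at ωB97M-V/def2-TZVP//B3LYP-D3(BJ)/def2-SVP in the gas phase, unless something else is named, and a barrier is counted from the separated molecules. For this saddle point we write down a barrier of 19.2 kcal/mol in electronic energy above the separated molecules at ωB97M-V/def2-TZVP//B3LYP-D3(BJ)/def2-SVP in the gas phase. On that height, the blind forecast of 18.0 kcal/mol for the barrier in electronic energy above the separated molecules at ωB97M-V/def2-TZVP//B3LYP-D3(BJ)/def2-SVP in the gas phase came out 1.2 kcal/mol too low, which counts as a hit. The product side comes with a -31.9 kcal/mol reaction energy in electronic energy between the separate, relaxed molecules of the two sides at ωB97M-V/def2-TZVP//B3LYP-D3(BJ)/def2-SVP in the gas phase. The blind forecast of -25.0 kcal/mol for the reaction energy in electronic energy between the separate, relaxed molecules of the two sides at ωB97M-V/def2-TZVP//B3LYP-D3(BJ)/def2-SVP in the gas phase came out 6.9 kcal/mol too high.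

From where do we count? The two partners form a complex on the way in, and starting there the calculation gives a barrier of 22.3 kcal/mol in electronic energy above the complex of the two partners at ωB97M-V/def2-TZVP//B3LYP-D3(BJ)/def2-SVP in the gas phase.

Next we keep the geometries and change the level: on the geometries optimised at B3LYP-D3(BJ)/def2-SVP, the saddle point's and those of the minima on both sides, the barrier in electronic energy above the separated molecules in the gas phase comes to 12.8 kcal/mol at B3LYP-D3(BJ)/def2-SVP, 21.1 kcal/mol at B3LYP/6-31G(d), 16.8 kcal/mol at B3LYP-D3(BJ)/def2-TZVP, 19.2 kcal/mol at M06-2X/def2-TZVP and 19.2 kcal/mol at ωB97M-V/def2-TZVP. Written as shifts on our board, set against B3LYP-D3(BJ)/def2-SVP, B3LYP-D3(BJ)/def2-TZVP//B3LYP-D3(BJ)/def2-SVP raises the barrier, counted from the separated molecules, by 3.9 kcal/mol, both in electronic energy in the gas phase. With the other functional, set against B3LYP-D3(BJ)/def2-SVP, M06-2X/def2-TZVP//B3LYP-D3(BJ)/def2-SVP raises the barrier, counted from the separated molecules, by 6.3 kcal/mol, both in electronic energy in the gas phase. And for the remaining entry, set against B3LYP-D3(BJ)/def2-SVP, B3LYP/6-31G(d)//B3LYP-D3(BJ)/def2-SVP raises the barrier, counted from the separated molecules, by 8.2 kcal/mol, both in electronic energy in the gas phase.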